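Both paths start from the same two molecules, `[N-:2]=[N+:8]=[O:9]` and `C[Si](C)(C)O[CH:4]=[CH2:5]`. What else do they share? Each path forms two new bonds, one at O9 and one at N2, and each closes a ring of five atoms. C4-C5 drops to a single bond on both paths. O9-N8 drops to a single bond on both paths too. C4 carries the trimethylsilyloxy group, and C5 is the methylene end.

What stays open is the orientation. The substituted carbon at oxygen path joins O9 to C4 and N2 to C5: `[N-:2]=[N+:8]=[O:9].C[Si](C)(C)O[CH:4]=[CH2:5]>>C[Si](C)(C)O[C@@H:4]1[O:9][N:8]=[N:2][CH2:5]1`. Its product is `C[Si](C)(C)O[C@H:4]1[CH2:5][N:2]=[N:8][O:9]1`. The substituted carbon at nitrogen path joins O9 to C5 and N2 to C4: `[N-:2]=[N+:8]=[O:9].C[Si](C)(C)O[CH:4]=[CH2:5]>>C[Si](C)(C)O[C@@H:4]1[N:2]=[N:8][O:9][CH2:5]1`. Its product is `C[Si](C)(C)O[C@H]1CON=N1`.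

Three things have to be known. How far have the new bonds come at each transition state? How high does each transition state stand? And in what do the two transition states differ?

Before any energy, the question is where the atoms stand. Take the substituted carbon at oxygen path. The optimised saddle point has O9-C4 at 2.22 Å and N2-C5 at 1.97 Å at the transition state of the substituted carbon at oxygen path. Distances alone leave open how much bonding has built up, and a careful reader will ask for a second measure. Bond orders are Wiberg bond orders in the IAO basis, at B3LYP-D3(BJ)/def2-SVP. In those terms, on average the two forming bonds stand at 37% of their change in bond order at the transition state of the substituted carbon at oxygen path. Of the two new bonds, which has come further? At the transition state of the substituted carbon at oxygen path, N2-C5 is further along than O9-C4.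

The same questions go to the substituted carbon at nitrogen path. Its saddle point has O9-C5 at 2.01 Å and N2-C4 at 2.04 Å at the transition state of the substituted carbon at nitrogen path, and on average the two forming bonds stand at 43% of their change in bond order.

Now the energy of these two structures. Energies are given in electronic energy at ωB97M-V/def2-TZVP//B3LYP-D3(BJ)/def2-SVP in the gas phase and a barrier is counted from the separated molecules, unless something else is named. Between the two saddle points, the calculation finds that from the substituted carbon at nitrogen path to the substituted carbon at oxygen path the barrier in electronic energy above the separated molecules at ωB97M-V/def2-TZVP//B3LYP-D3(BJ)/def2-SVP in the gas phase goes down by 4.8 kcal/mol, from 31.8 kcal/mol to 27.0 kcal/mol. On this gap, the substituted carbon at oxygen path is favoured over the substituted carbon at nitrogen path, of the paths computed.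

What sets the two transition states apart? Do the two new bonds keep pace equally well on both paths? The synchronicity at the transition state of the substituted carbon at nitrogen path, 0.95, is larger than that at the transition state of the substituted carbon at oxygen path, 0.72. And where along its own path does each saddle point stand? The transition state of the substituted carbon at oxygen path is early, and the transition state of the substituted carbon at nitrogen path is central.

What of the two products, measured against the starting pair? The reaction energy in electronic energy between the separate, relaxed molecules of the two sides at ωB97M-V/def2-TZVP//B3LYP-D3(BJ)/def2-SVP in the gas phase on the substituted carbon at nitrogen path, -11.7 kcal/mol, is higher than that on the substituted carbon at oxygen path, -17.5 kcal/mol.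

One check remains: does the gap between the barriers stay when the method changes? The barrier in electronic energy above the separated molecules at B3LYP-D3(BJ)/def2-SVP in the gas phase on the substituted carbon at oxygen path, 20.0 kcal/mol, is lower than that on the substituted carbon at nitrogen path, 25.8 kcal/mol.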